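`CC(C)/[CH:3]=[S+:5]/[O-:4].FC(F)(F)[C:1]#[CH:9]>>CC(C)[C@H:3]1[S:5][O:4][C:1](C(F)(F)F)=[CH:9]1`

`COC(OC)/[CH:3]=[S+:5]/[O-:4].FC(F)(F)[C:1]#[CH:9]>>COC(OC)[C@H:3]1[S:5][O:4][C:1](C(F)(F)F)=[CH:9]1`

Read from left to right, both reactions drawn here are of one class: each is a 1,3-dipolar cycloaddition of a sulfine (a thiocarbonyl oxide) to an alkyne.

Both the isopropyl member and the dimethoxymethyl member use the same alkyne, in which C1 bears a trifluoromethyl group and C9 bears a hydrogen. Both also share the same sulfine core: C3 carries one hydrogen and is double-bonded to S5, which has a formal positive charge, and S5 is joined to O4, which has a formal negative charge. In each reaction two bonds form, C3-C9 and O4-C1, and no drawn bond breaks. C3-S5 drops to a single bond, and the triple bond C9-C1 becomes a double bond. The one group that is changed stands on C3: an isopropyl group in the isopropyl member, and in the dimethoxymethyl member a dimethoxymethyl group, whose central carbon bears two methoxy groups and a hydrogen. That group sits directly on an atom that gains a bond, and none of its own bonds changes. Each product is a neutral five-membered ring running through C3, S5, O4, C1 and C9, with a double bond between C1 and C9. The trifluoromethyl group stands on C1, and the changed group stands on C3, a stereocentre as drawn.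

Both levels are asked on one set of geometries, optimised at B3LYP-D3(BJ)/def2-SVP; the zero of both barriers is the separated molecules; the kind of energy and the medium stay the same throughout: electronic energy, in the gas phase; gaps of 1.0 kcal/mol or less are left uncalled.

At B3LYP-D3(BJ)/def2-SVP one finds a barrier of 9.2 kcal/mol for the isopropyl member and of 5.7 kcal/mol for the dimethoxymethyl member, a gap of 3.5 kcal/mol with the dimethoxymethyl member as the lower.

At ωB97M-V/def2-TZVP the barrier is 19.2 kcal/mol for the isopropyl member and 16.7 kcal/mol for the dimethoxymethyl member: the dimethoxymethyl member has the lower one, by 2.5 kcal/mol.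

The isopropyl member's barrier moves by +10.0 kcal/mol from B3LYP-D3(BJ)/def2-SVP to ωB97M-V/def2-TZVP, the dimethoxymethyl member's by +11.0 kcal/mol; taken as the dimethoxymethyl member's barrier less the isopropyl member's, the gap is -3.5 kcal/mol at B3LYP-D3(BJ)/def2-SVP and -2.5 kcal/mol at ωB97M-V/def2-TZVP, a move of 1.0 kcal/mol.

For the 562 pairs counted in this class, which 457 reactions make up, barriers move by 10.3 kcal/mol in the median, gaps by 0.5 kcal/mol, each taken without its sign; in eight of ten pairs the gap moves by 1.1 kcal/mol at most; 276 of the pairs have a gap that is called at B3LYP-D3(BJ)/def2-SVP: at ωB97M-V/def2-TZVP the order is kept in 214 of these, turned round in none and too close to call in 62; the count holds this pair too.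

If a further pair of this class is in question, the gap at ωB97M-V/def2-TZVP is estimated as the gap at B3LYP-D3(BJ)/def2-SVP, plus or minus 1.1 kcal/mol in eight cases of ten; the barriers themselves move at least twice as far: 10.3 kcal/mol in the median against 0.5 kcal/mol; none of these numbers says how accurate either level is.

Worked on this pair: a move of 1.0 kcal/mol, within the 1.1 kcal/mol that eight of ten keep; and the order stands: the lower barrier is the dimethoxymethyl member's at B3LYP-D3(BJ)/def2-SVP and at ωB97M-V/def2-TZVP.

How often such an estimate holds was counted on some computed cases of the class; for further cases it may hold less often.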